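We write the step across the top of the board, with every reacting atom labelled: `[cH:7]1[cH:5][n:4][n:2][cH:6][n:1]1.CS/[CH:10]=[CH:3]/C>>CS[C@H:10]1[C@@H:5]2[CH:7]=[N:1][C@@H:6]([N:2]=[N:4]2)[C@@H:3]1C`.

The forecaster thought the methylthio group on C10 would be the controlling substituent. The forecaster reasoned that the lone pair on sulfur would feed into the alkene and make C3 the more nucleophilic end.

Let us slow down and read the drawing with that thought beside it. Partner A is `[cH:7]1[cH:5][n:4][n:2][cH:6][n:1]1`, which bears N1, N2, N4, C5, C6 and C7, and partner B is `C/[CH:3]=[CH:10]/SC`, which bears C3 and C10. Partner A is a six-membered ring with three nitrogens. Walking round it by label, we go from C7 to C5, on to N4 and N2, then to C6 and N1, and back to C7. C6 stands between N2 and N1, and C5 stands between C7 and N4. Partner B is a short chain: a methyl group on sulfur, sulfur on C10, the double bond from C10 to C3, and a methyl group on C3. On the right of the arrow two new bonds have appeared, C5-C10 and C6-C3. C5 and C6 are now bridgeheads, joined by three two-atom bridges: C10 with C3, N4 with N2, and C7 with N1. The drawing puts a double bond in N4-N2 and another in C7-N1, and C10-C3 drops to a single bond. C10 still carries the sulfur, and C3 still carries its methyl group.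

The step drawn here, read from left to right, is a Diels-Alder reaction of an azine with an alkene.

With the atoms named, we can follow the rest of the forecast. The forecaster judged C6 between its two ring nitrogens to be the most electrophilic position. The forecaster reasoned that C3 should pair with C6 and that C6-C3 would be the further advanced bond at the transition state. It expected C5-C10 to trail, with the sulfur-bearing carbon stabilising the positive charge developing there. It expected C6-C3 to be the shorter distance at the transition state and C5-C10 the longer, and it guessed a value for each. The forecaster argued that the gain of two strong sigma bonds in one step would place the transition state central. The forecaster inferred a value for the barrier from the good electronic matching, with the climb counted from the complex of the two partners.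

Those are the claims on the board, and we now set the calculation next to them. For what comes now, the setting, unless another is named: free energy (low modes after Grimme, 1 M), ωB97M-V/def2-TZVP//B3LYP-D3(BJ)/def2-SVP, the gas phase, with a barrier measured from the complex of the two partners. The calculation locates a saddle point with a single imaginary frequency of 515i cm-1, and the path runs in one stage.

We begin at the sulfur-bearing carbon, where the optimised structure has C5-C10 at 2.24 Å at the transition state. The forecast of 2.50 Å for C5-C10 proved 0.26 Å too long. Next comes the carbon that carries the methyl group, with C6-C3 at 2.02 Å. The forecast of 2.12 Å for C6-C3 proved 0.10 Å too long, which counts as a hit. The path ends with C5-C10 at 1.57 Å at the product end of the path and C6-C3 at 1.56 Å.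

We take up a second ruler here: bond orders are Wiberg bond orders in the IAO basis and charges are IAO charges, at B3LYP-D3(BJ)/def2-SVP. On the board we now write C5-C10 with a bond order of 0.34 at the transition state and C6-C3 with a bond order of 0.47. The saddle point also has C10-C3 with a bond order of 1.38, N4-N2 with a bond order of 1.64 and C7-N1 with a bond order of 1.61. In the ring we further see C5-N4 with a bond order of 1.24, N2-C6 with a bond order of 1.18 and C7-C5 with a bond order of 1.23. Put as progress, C5-C10 stands at 37% of its change in bond order, and C6-C3 stands at 50% of its change in bond order. On average the two forming bonds stand at 44% of their change in bond order, with a synchronicity of 0.85 at the transition state. The blind forecast that the transition state would be central holds: the transition state is central.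

As for the motion across the saddle point, C5-C10 makes up 35% of the stretching of the two forming bonds in the imaginary mode, and C6-C3 makes up 65% of the stretching of the two forming bonds in the imaginary mode. Between the two partners, the gap from the HOMO of partner B to the LUMO of partner A at B3LYP-D3(BJ)/def2-SVP, 3.3 eV, is smaller than the gap from the HOMO of partner A to the LUMO of partner B at B3LYP-D3(BJ)/def2-SVP, 7.1 eV. Charge moves as well: partner B has given up 0.17 e of charge at the transition state, and partner A has taken up 0.17 e of charge at the transition state.

Now the energies. Overall the step comes with a -4.6 kcal/mol reaction energy at ωB97M-V/def2-TZVP//B3LYP-D3(BJ)/def2-SVP in the gas phase, in free energy (low modes after Grimme, 1 M), between the minima at the two ends of the path. What remains is the height of the saddle point, and the calculation gives a barrier of 31.2 kcal/mol at ωB97M-V/def2-TZVP//B3LYP-D3(BJ)/def2-SVP in the gas phase, in free energy (low modes after Grimme, 1 M), above the complex of the two partners. The blind forecast of 22.0 kcal/mol for the barrier in free energy (low modes after Grimme, 1 M) above the complex of the two partners at ωB97M-V/def2-TZVP//B3LYP-D3(BJ)/def2-SVP in the gas phase proved 9.2 kcal/mol too low.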